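Look at the two reactions as drawn, and you will see the same skeleton twice. The cyano member is `[C-:3]#[O+:5].C=[C:2](C#N)[NH:4]N>>C=[C:2](C#N)[C:3](=[O:5])[NH:4]N`, and the carboxy member is `[C-:3]#[O+:5].C=[C:2](C(=O)O)[NH:4]N>>C=[C:2](C(=O)O)[C:3](=[O:5])[NH:4]N`. In each reactant C2 is one end of a carbon-carbon double bond, it carries the hydrazino nitrogen N4, and it carries the group that varies. Carbon monoxide brings C3 and O5. Which bonds change? C3-C2 forms, N4-C3 forms, and N4-C2 breaks. In the product C3 stands between C2 and N4 as a carbonyl carbon. Where does the varied group sit? It sits directly on C2, an atom that gains one bond and loses another.

What would you say from the structures alone? A forecaster who saw no numbers reasoned that C2 would take up carbanion-like charge as the lone pair of C3 comes in. It reasoned that the group which best stabilises this charge should give the lower barrier. The forecaster judged the cyano group to be the stronger acceptor, and it argued that a linear group could not twist out of conjugation. The carboxy group was thought to be the weaker acceptor, and the forecaster thought that it would need to rotate to stay conjugated. The forecaster also expected the slender cyano group to leave room beside C2 for the incoming carbon. Both effects should point the same way, and the forecaster expected neither to count for much.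

A word on conventions before any energy: barriers are counted from the separate reactants, each as the data set optimised it on its own; unless something else is named they are given in electronic energy, in the gas phase, at B3LYP-D3/TZVP. The energies are the RGD1 data set's own, at B3LYP-D3/TZVP; the set assigned each saddle point to its reaction with a trained classifier and reports no path followed from any of them at a DFT level; bond orders and charges are ours, at B3LYP-D3(BJ)/def2-SVP on the data set's geometries. On the question of which member: the blind forecast that the cyano member would have the lower barrier holds: the barrier in electronic energy at B3LYP-D3/TZVP in the gas phase (above the separate reactants, each as the data set optimised it on its own) for the carboxy member, 74.1 kcal/mol, is higher than that for the cyano member, 72.6 kcal/mol. Now the size of the gap: the blind forecast of 2.0 kcal/mol for the gap by which the cyano member would lie below the other, both barriers taken in electronic energy at B3LYP-D3/TZVP in the gas phase (above the separate reactants, each as the data set optimised it on its own), came out 0.5 kcal/mol too large, which counts as a hit. Put as one difference, the barrier in electronic energy at B3LYP-D3/TZVP in the gas phase (above the separate reactants, each as the data set optimised it on its own) of the carboxy member lies 1.5 kcal/mol above that of the cyano member.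

Now set the two saddle points side by side. In both, C2, C3 and N4 form a three-membered ring, with the bond C3-O5 outside it. The optimised structure has C3-C2 at 1.79 Å and N4-C3 at 1.70 Å and N4-C2 at 1.78 Å at the transition state of the cyano member. For the other member you find C3-C2 at 1.82 Å and N4-C3 at 1.58 Å and N4-C2 at 1.73 Å at the transition state of the carboxy member. The varied group stands on C2, and the bond that breaks there is N4-C2: N4-C2 at the transition state of the carboxy member, 1.73 Å, is shorter than that bond at the transition state of the cyano member, 1.78 Å. Next comes the new bond of the migrating nitrogen: N4-C3 at the transition state of the carboxy member, 1.58 Å, is shorter than that bond at the transition state of the cyano member, 1.70 Å.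

What about charges? You need to know what the word means here: bond orders are Wiberg bond orders in the IAO basis and charges are IAO charges, at B3LYP-D3(BJ)/def2-SVP on the data set's geometries. On the migrating nitrogen, the charge on N4 at the transition state of the carboxy member, -0.13 e, is more positive than that at the transition state of the cyano member, -0.17 e. What is left unchanged? In the calculation, the two members are about the same in the C3-C2 distance, the charge on C3 and the charge on C2, all at the transition state. As to where the saddle point lies, the transition state is central in both members. And on the product side, the reaction energy in electronic energy at B3LYP-D3/TZVP in the gas phase (between the molecules of the two sides, each as the data set optimised it on its own) for the carboxy member, -23.7 kcal/mol, is higher than that for the cyano member, -24.9 kcal/mol.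

Which distance at the transition state goes with the barrier?

In this pair the lower barrier in electronic energy at B3LYP-D3/TZVP in the gas phase goes with the longer N4-C3 distance at the transition state.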